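`c1cc(/[N:1]=[CH:9]/[C:3]2=[C:2]([CH3:7])CCCC2)co1>>c1cc([NH:1]/[CH:9]=[C:3]2/CCCC[C:2]2=[CH2:7])co1`

`FC(F)(F)/[N:1]=[CH:9]/[C:3]1=[C:2]([CH3:7])CCCC1>>FC(F)(F)[NH:1]/[CH:9]=[C:3]1/CCCC[C:2]1=[CH2:7]`

As drawn, from left to right, either reaction is a [1,5] sigmatropic shift of hydrogen from a methyl group, cis to the imine carbon and facing the lone pair of nitrogen, to the nitrogen of a 1-azadiene, giving a dienamine.

The 3-furyl member and the trifluoromethyl member share one carbon frame: a six-membered carbocycle with a ring double bond between C2 and C3, the methyl carbon C7 on C2, the imine carbon C9 on C3, and four methylene groups closing the ring. The chain C7, C2, C3, C9, N1 is the same in both. In both reactions H7-C7 breaks and H7-N1 forms, in the same step. Along the chain, C7-C2 rises to a double bond, C2-C3 drops to a single bond, C3-C9 rises to a double bond and C9-N1 drops to a single bond. The one group that is changed is the substituent on N1. In the 3-furyl member it is a five-membered furan ring, attached through a ring carbon; in the trifluoromethyl member it is a carbon bearing three fluorine atoms. Each group is bonded directly to N1, the atom that receives H7. In each product that group stays on N1, which now also carries the former H7, while C9 is doubly bonded to the ring carbon C3 and C7 is a methylene end on C2.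

Which barrier is the lower is said only for gaps over 1.0 kcal/mol; both members' barriers are counted from the reactant at its lowest located minimum; one set of geometries, from B3LYP-D3(BJ)/def2-SVP, serves both levels; all barriers here are electronic energies in the gas phase.

The 3-furyl member's barrier stands at 27.7 kcal/mol and the trifluoromethyl member's at 26.8 kcal/mol at B3LYP-D3(BJ)/def2-SVP; the gap, 0.9 kcal/mol, is too close to call.

At B3LYP-D3(BJ)/def2-TZVP the calculation gives 29.4 kcal/mol for the 3-furyl member and 28.3 kcal/mol for the trifluoromethyl member; the gap is 1.1 kcal/mol, and the lower barrier is the trifluoromethyl member's.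

The 3-furyl member's barrier moves by +1.7 kcal/mol from B3LYP-D3(BJ)/def2-SVP to B3LYP-D3(BJ)/def2-TZVP, the trifluoromethyl member's by +1.5 kcal/mol; the gap, the trifluoromethyl member's barrier less the 3-furyl member's, goes from -0.9 kcal/mol to -1.1 kcal/mol: a move of 0.2 kcal/mol.

For the 163 pairs counted in this class, which 135 reactions make up, a gap moves by 0.3 kcal/mol in the median where a barrier moves by 1.7 kcal/mol (sizes alone), and by 0.8 kcal/mol or less in eight pairs of ten; 91 of the pairs have a gap that is called at B3LYP-D3(BJ)/def2-SVP: at B3LYP-D3(BJ)/def2-TZVP the order is kept in 82 of these, turned round in none and too close to call in 9; this pair is among those counted.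

With a further pair of the class in view, take the gap at B3LYP-D3(BJ)/def2-SVP as the estimate of the gap at B3LYP-D3(BJ)/def2-TZVP, usually to within 0.8 kcal/mol; a barrier by itself moves by 1.7 kcal/mol in the median, at least twice as far as a gap (0.3 kcal/mol); what is counted is what the change of level does to a pair's gap, not the error of either level.

Worked on this pair: a move of 0.2 kcal/mol, within the allowance of 0.8 kcal/mol; the order of the two is too close to call at B3LYP-D3(BJ)/def2-SVP and called at B3LYP-D3(BJ)/def2-TZVP, with the trifluoromethyl member the lower.

How often such an estimate holds was counted on some computed cases of the class; for further cases it may hold less often.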